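Question: how high is the barrier for the addition of the diene `[CH2:6]=[CH:2][C:4](=[CH2:5])F` to the quinone `O=C1C=CC(=O)[C:3](Cl)=[CH:1]1`, and how does the number depend on the level of theory at which it is quoted?

Read the structures as drawn. In the diene, C4 carries the fluorine and is bonded to C5 and to C2, and C2 is bonded to C6. In the quinone, C3 carries the chlorine and C1 a hydrogen, and each of them stands next to a carbonyl carbon. C6-C1 forms and C5-C3 forms, which gives `O=C1C=CC(=O)[C@@:3]2(Cl)[CH2:5][C:4](F)=[CH:2][CH2:6][C@@H:1]12`. C2-C4 rises to a double bond, while C6-C2, C4-C5 and C1-C3 each drop to a single bond. The reacting atoms make up a ring of six atoms at the transition state, which is exo.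

The forecaster reasoned that the two carbonyl groups and the chlorine make the quinone double bond electron-poor, so that electron flow from the diene should be favourable. It reasoned that the fluorine should perturb the diene only weakly. The quaternary carbon built at C3 was expected to add something to the barrier. For the reaction energy the forecaster argued that two pi bonds turning into two sigma bonds should release energy, and that the lost conjugation of the quinone should take some of it back.

Now the convention: what follows is electronic energy at ωB97M-V/def2-TZVP on geometries from B3LYP-D3(BJ)/def2-SVP in the gas phase wherever nothing else is named, with each barrier counted from the separated molecules. The calculation gives an 18.6 kcal/mol barrier in electronic energy above the separated molecules at ωB97M-V/def2-TZVP//B3LYP-D3(BJ)/def2-SVP in the gas phase. The blind forecast of 16.0 kcal/mol for the barrier in electronic energy above the separated molecules at ωB97M-V/def2-TZVP//B3LYP-D3(BJ)/def2-SVP in the gas phase came out 2.6 kcal/mol too low. The energy of the product side is a reaction energy in electronic energy between the separate, relaxed molecules of the two sides at ωB97M-V/def2-TZVP//B3LYP-D3(BJ)/def2-SVP in the gas phase that comes to -45.2 kcal/mol. On this quantity, the blind forecast of -31.0 kcal/mol for the reaction energy in electronic energy between the separate, relaxed molecules of the two sides at ωB97M-V/def2-TZVP//B3LYP-D3(BJ)/def2-SVP in the gas phase came out 14.2 kcal/mol too high.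

The same saddle point can be quoted at other levels: with the saddle point and the minima on both sides kept as optimised at B3LYP-D3(BJ)/def2-SVP, the barrier in electronic energy above the separated molecules in the gas phase comes to 12.3 kcal/mol at B3LYP-D3(BJ)/def2-SVP, 11.9 kcal/mol at B3LYP-D3(BJ)/6-31G(d), 16.0 kcal/mol at B3LYP-D3(BJ)/def2-TZVP, 18.2 kcal/mol at M06-2X/def2-TZVP and 18.6 kcal/mol at ωB97M-V/def2-TZVP. Taking the shifts one at a time, set against B3LYP-D3(BJ)/def2-SVP, B3LYP-D3(BJ)/6-31G(d)//B3LYP-D3(BJ)/def2-SVP moves the barrier, counted from the separated molecules, by 0.4 kcal/mol, which counts as about the same, both in electronic energy in the gas phase. With the second basis set, set against B3LYP-D3(BJ)/def2-SVP, B3LYP-D3(BJ)/def2-TZVP//B3LYP-D3(BJ)/def2-SVP raises the barrier, counted from the separated molecules, by 3.8 kcal/mol, both in electronic energy in the gas phase. For the other functional, set against B3LYP-D3(BJ)/def2-SVP, M06-2X/def2-TZVP//B3LYP-D3(BJ)/def2-SVP raises the barrier, counted from the separated molecules, by 5.9 kcal/mol, both in electronic energy in the gas phase.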